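In `C/[N+:1]([CH2-:6])=[CH:5]/[C:4](C)=[O:8].C[C:9]#[CH:7]>>C[N:1]1[CH2:6][CH:7]=[C:9](C)[C@H:5]1[C:4](C)=[O:8]`, the groups at the reacting atoms can be read off the drawing. C5 carries one hydrogen and an acetyl group, with C4 as its carbonyl carbon and O8 as its oxygen. C6 is a methylene end with a formal negative charge. N1 stands between these two carbons, has a formal positive charge, bears a methyl group and is drawn doubly bonded to C5. In propyne, C9 carries a methyl group and C7 a hydrogen. As drawn, from left to right, this step is a 1,3-dipolar cycloaddition of an azomethine ylide to an alkyne. The ylide `C/[N+:1]([CH2-:6])=[CH:5]/[C:4](C)=[O:8]` supplies C5, N1 and C6 to the new ring, and the alkyne `C[C:9]#[CH:7]` supplies C7 and C9. Two bonds form: C5-C9 joins the acetyl-bearing carbon to the methyl-bearing alkyne carbon, and C6-C7 joins the methylene end to the alkyne carbon that bears hydrogen. C9-C7 drops to a double bond, and N1-C5 drops to a single bond. The product `C[N:1]1[CH2:6][CH:7]=[C:9](C)[C@H:5]1[C:4](C)=[O:8]` is a neutral five-membered ring of N1, C5, C9, C7 and C6, in which C5 is a stereocentre bearing the acetyl group and one hydrogen.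
Gas phase, electronic energies, barriers from the separated molecules; the geometries come from B3LYP-D3(BJ)/def2-SVP. At B3LYP-D3(BJ)/def2-SVP this step's barrier is 4.4 kcal/mol, at B3LYP-D3(BJ)/def2-TZVP 7.5 kcal/mol: a move by +3.1 kcal/mol. The class's own record, 49 steps computed alike: a median move of +2.6 kcal/mol, eight of ten from +2.1 kcal/mol to +3.0 kcal/mol: this step lies over the upper end of that span. An estimate for a next step of the class computed alike: its barrier at B3LYP-D3(BJ)/def2-SVP and the class's median on top, 0.5 kcal/mol either way, for the barrier at B3LYP-D3(BJ)/def2-TZVP; eight of ten or more of the counted steps bear that out. Taken as it is, this step's barrier at B3LYP-D3(BJ)/def2-SVP misses the one at B3LYP-D3(BJ)/def2-TZVP by 3.1 kcal/mol; the class's median added gives a sum of 7.0 kcal/mol, 0.5 kcal/mol away: within the allowance; the allowance is the longer of the span's two sides from the median, so a step beyond the end nearer the median can still lie within the allowance. This step belongs to the 49 steps counted.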